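The bonds to make and break in `COc1cccc([S@@:9](=[O:4])[S:8][CH:5](C)C)c1>>COc1cccc([S:9][OH:4])c1.C[C:5](C)=[S:8]` are H5-O4, which forms, H5-C5, which breaks, and S8-S9, which breaks. As drawn, from left to right, this step is a syn elimination of a thiosulfinate over five centres, giving a thiocarbonyl compound and a sulfenic acid. In the reactant, S9 is a stereocentre as drawn: it bears O4 by a double bond, S8 by a single bond and a meta-methoxyphenyl group. S8 links S9 to C5, the central carbon of an isopropyl group. C5 bears two methyl groups, S8 and H5, its one hydrogen. At the saddle point, H5, O4, S9, S8 and C5 form a ring of five atoms. S9-O4 drops to a single bond, and C5-S8 rises to a double bond. The sulfenic acid `COc1cccc([S:9][OH:4])c1` has a new hydroxyl group, O4 with the former H5, on S9, which now bears two groups and is a stereocentre no longer. The thiocarbonyl compound `C[C:5](C)=[S:8]` has S8 as a terminal atom on C5, which now carries three groups and no hydrogen. B3LYP-D3(BJ)/def2-SVP, gas phase, for energies, geometries and harmonic frequencies alike; in this class one molecule passes through the saddle point, and both barriers count from the reactant at its lowest located minimum. The zero-point energy is the vibrational energy left at absolute zero; the saddle point's share less the starting point's is added to the electronic barrier. This step has an electronic barrier of 18.1 kcal/mol; with zero-point energy it stands at 14.1 kcal/mol: a correction of -4.0 kcal/mol. 96 steps of the class are counted: their median correction is -3.5 kcal/mol, and four of five run from -3.9 kcal/mol to -3.3 kcal/mol; this step's correction lies under that range. Take 3.5 kcal/mol off a further step's electronic barrier to estimate its barrier with zero-point energy; of the class's counted steps at least four in five lay within the margin, 0.4 kcal/mol. What the median correction gives here, 14.6 kcal/mol, misses the computed 14.1 kcal/mol by 0.5 kcal/mol: outside the margin. A basis as small as def2-SVP describes oxidised sulfur poorly. B3LYP-D3(BJ)/def2-SVP puts this step's electronic barrier too low: on the same geometries ωB97M-V/def2-TZVP gives 30.5 kcal/mol.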